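Begin with what the forecaster could see: the structures, the bonds that change, the level of theory and the medium. It saw none of the calculation's numbers, and a careful reader should ask what can be inferred from so little. The step on the page is `CCOC(=O)[C:8]#[N+:4][O-:7].C[C:5]#[C:1]Br>>CCOC(=O)[c:8]1[n:4][o:7][c:5](C)[c:1]1Br`. The step drawn here, read from left to right, is a 1,3-dipolar cycloaddition of a nitrile oxide to an alkyne. Partner A is `CCOC(=O)[C:8]#[N+:4][O-:7]`, which bears N4, O7 and C8, and partner B is `C[C:5]#[C:1]Br`, which bears C1 and C5.

What does the drawing settle? In partner A, C8 carries the ester group and is triply bonded to N4, and N4 bears O7. N4 has the formal positive charge and O7 the formal negative one. In partner B, a triple bond joins C5, which carries the methyl group, to C1, which carries the bromine. C8-C1 and O7-C5 are the new bonds. The product holds a ring of five atoms, with the ester group, the bromine and the methyl group on its carbons. The drawing gives no distance and no energy, so three questions stay open. How long are the new bonds at the transition state? How high is the barrier? Where on the path does the transition state lie?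

The forecaster reasoned that the ester group should withdraw electron density and make C8 the electrophilic end of the dipole. It reasoned that the bromine should donate through its lone pairs and concentrate density on C1, which is probably mistaken, since such donation pushes density onto the far carbon, C5. It thought that the methyl group should leave C5 more electrophilic and suited to meet O7. It guessed a length for each of C8-C1 and O7-C5 at the transition state. The forecaster expected the barrier to be eased by the ester group on the dipole and by a polarized triple bond in the alkyne. It assumed that counting from the weakly bound complex would add a little. The forecaster concluded that a strongly exothermic step with long forming distances should have an early transition state.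

Now the calculation, one question at a time. Is there one saddle point to speak of? The transition state carries a single imaginary frequency of 412i cm-1, and the path has a single stage. Which motion does that frequency describe? Of the stretching of the two forming bonds in the imaginary mode, C8-C1 makes up 67%.

How long is C8-C1 there? The optimised structure has C8-C1 at 2.30 Å at the transition state. The forecast of 2.20 Å for C8-C1 came out 0.10 Å too short, which counts as a hit. For scale, the path ends with C8-C1 at 1.44 Å at the product end of the path.

The other new bond needs the same check. The calculation places O7-C5 at 2.35 Å at the transition state. The forecast of 2.35 Å for O7-C5 came out exactly right, which counts as a hit. Its end point is O7-C5 at 1.35 Å at the product end of the path.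

What does it cost to reach this geometry, and from which parts? Unless the sentence names something else, read every energy as electronic energy at ωB97M-V/def2-TZVP on geometries from B3LYP-D3(BJ)/def2-SVP in the gas phase and every barrier as measured from the complex of the two partners. One sum comes from the separated molecules. The 15.5 kcal/mol of electronic energy to distort partner A, the 10.1 kcal/mol of electronic energy to distort partner B and the electronic interaction energy of -13.4 kcal/mol between them add up to the barrier of 12.2 kcal/mol in electronic energy above the separated molecules at B3LYP-D3(BJ)/def2-SVP in the gas phase. The second energy of the climb is a barrier of 21.1 kcal/mol above the complex of the two partners, in electronic energy at ωB97M-V/def2-TZVP//B3LYP-D3(BJ)/def2-SVP in the gas phase. The blind forecast of 12.0 kcal/mol for the barrier in electronic energy above the complex of the two partners at ωB97M-V/def2-TZVP//B3LYP-D3(BJ)/def2-SVP in the gas phase came out 9.1 kcal/mol too low.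

And the whole step, end to end? The calculation closes it with a -84.1 kcal/mol reaction energy between the minima at the two ends of the path, in electronic energy at ωB97M-V/def2-TZVP//B3LYP-D3(BJ)/def2-SVP in the gas phase.

Where do the frontier orbitals of the two molecules lie? Partner A has the HOMO of partner A at -7.6 eV at B3LYP-D3(BJ)/def2-SVP and the LUMO of partner A at -1.8 eV at B3LYP-D3(BJ)/def2-SVP. Partner B has the HOMO of partner B at -6.9 eV at B3LYP-D3(BJ)/def2-SVP and the LUMO of partner B at 0.3 eV at B3LYP-D3(BJ)/def2-SVP. Which pairing stands nearer? The gap from the HOMO of partner A to the LUMO of partner B at B3LYP-D3(BJ)/def2-SVP, 7.9 eV, is larger than the gap from the HOMO of partner B to the LUMO of partner A at B3LYP-D3(BJ)/def2-SVP, 5.1 eV.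

One question remains, and lengths alone leave it open: how much of the bonding has changed? Bond orders are Wiberg bond orders in the IAO basis and charges are IAO charges, at B3LYP-D3(BJ)/def2-SVP. The two new bonds show a C8-C1 bond order of 0.25 at the transition state and an O7-C5 bond order of 0.18. The bonds inside the partners carry an N4-O7 bond order of 1.47, a C8-N4 bond order of 2.08 and a C1-C5 bond order of 2.51. Set against the ends of the path, C8-C1 has made 21% of its change in bond order, and O7-C5 has made 16% of its change in bond order. On average the two forming bonds stand at 18% of their change in bond order. On the place of the saddle along the path, the blind forecast that the transition state would be early holds: this is an early transition state.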